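Look at what sits around the reacting atoms in the structures as drawn: `[CH2:6]=[CH:9]COc1[c:7]c([C@@H]2O[C@@H]([C@H]([C@H]2C)C)c2cc(OC)c(cc2)OC)ccc1OC>>c1(OC)ccc([C@@H]2[C@H]([C@@H](C)[C@H](c3ccc(OC)c4OC[CH:9][CH2:6][c:7]34)O2)C)cc1OC`. C7 is the radical carbon of a benzene ring. One ring neighbour of C7 carries the allyloxy group, with C9 as its inner alkene carbon and C6 as its terminal methylene carbon. The other ring neighbour carries the five-membered ring with oxygen in it. What has to change? The C6-C7 bond forms, and C6-C9 becomes single, which leaves the radical on C9 in the product.

The reaction is a six-membered ring closure by an aryl radical onto an allyl group.

What would you expect from these structures alone? The forecaster reasoned that aryl radicals are very reactive. It argued that a carbon-carbon sigma bond gained at the expense of a pi bond should release much energy. It expected an early transition state with a long forming bond. The forecaster thought the tether would add some cost, because it must bring C6 close to the axis of the singly occupied orbital. The ring on the other neighbour should have only a small effect, since it can rotate away. The forecaster expected the ring constraint to compress the forming bond slightly.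

How long are the two bonds at the transition state? The optimised structure has C6-C7 measuring 2.30 Å at the transition state and a C6-C9 distance of 1.35 Å at the transition state. The guess of 2.27 Å for C6-C7 ended up 0.03 Å too short. Set the alkene bond beside the reactant, with C6-C9 at 1.32 Å at the reactant end of the path. In the product you find C6-C7 measuring 1.51 Å at the path's product end and a C6-C9 distance of 1.49 Å at the path's end.

What is the barrier? For the energies, counting starts at the starting minimum, in gas-phase electronic energy. The source of both energies and geometries is OrbMol v2, which is a neural network potential. The calculation yields a barrier of 9.4 kcal/mol. The blind guess of 8.0 kcal/mol for the barrier ended up 1.4 kcal/mol too low. And where does that leave the product? The computed step comes out with a -33.5 kcal/mol reaction energy, from the first minimum to the last. The barrier is that of one starting conformer. The potential approximates ωB97M-V/def2-TZVPD.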